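A: On first seeing the structures, the forecaster thought of a shift of the formyl carbon from one neighbour to the next. The starting molecule is `CC(C=O)/N=N/N`, and the whole step with its labels is `C[CH:4](/[N:5]=[N:7]/N)[CH:9]=O>>C[CH-:4]/[N+:5]([N:7]=[NH2+])=[CH:9]/[O-]`.

B: Let me read the drawing. C9 is the formyl carbon and it is bonded to C4, which also bears a methyl group and N5. N5 is doubly bonded to N7, and N7 carries the terminal amino group. What has to happen?

A: C9-N5 forms and C4-C9 breaks. C4, N5 and C9 are the three reacting atoms, so the transition state contains a ring of three atoms. In the product as drawn, C4 has a negative formal charge, N5 a positive one, the oxygen a negative one and the terminal nitrogen a positive one.

B: How did the forecaster picture the electron flow?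

A: The forecaster pictured the lone pair on N5 attacking the carbonyl carbon. It reasoned that the electrons of the old carbon-carbon bond would stay on C4 as a carbanion. To the forecaster that carbanion was a poor leaving group, and it expected only the neighbouring cationic nitrogen to steady it.

B: And the consequence for the energy?

A: The forecaster reasoned that the charge-separated product would lie high above the starting molecule. It thought that a medium without solvent would penalize such charge separation. From that it expected a high climb to the saddle point.

B: What geometry went with that?

A: The forecaster argued that so costly a step should have a saddle point resembling the product. The new carbon-nitrogen bond was expected to be close to its final length, and the old carbon-carbon bond was expected to be clearly stretched.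

B: Then the geometry. What does the saddle point look like?

A: The calculation gives 1.48 Å for C9-N5 and 1.92 Å for C4-C9 at the transition state. For reference, it gives a C4-C9 distance of 1.53 Å at the reactant end of the path and a C9-N5 distance of 1.46 Å at the product end of the path.

B: How far along are the two bonds electronically?

A: A convention is needed here: by bond order is meant the Wiberg bond order in the IAO basis, by charge the IAO charge. With that, the calculation finds that C9-N5 stands at 88% of its change in bond order at the transition state, and that C4-C9 stands at 56% of its change in bond order. On the sequence, along the path C4-C9 lags behind C9-N5, and the path has a single stage.

B: The nitrogen-nitrogen bond is drawn double in the reactant. What becomes of it?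

A: The calculation gives a bond order of 1.42 for N5-N7 at the transition state.

B: Does the charge pile up on C4 at that point?

A: The calculation gives C4 with a charge of -0.04 e at the reactant end of the path and C4 with a charge of -0.09 e at the transition state. For the nitrogen it gives N5 with a charge of -0.24 e at the reactant end of the path and N5 with a charge of 0.00 e at the transition state.

B: Now the energies. In which convention?

A: Throughout, energies are given in electronic energy at B3LYP-D3(BJ)/def2-SVP in the gas phase, unless something else is named, and a barrier is counted from the minimum at the reactant end of the path. The calculation gives a barrier of 39.2 kcal/mol in electronic energy above the minimum at the reactant end of the path at B3LYP-D3(BJ)/def2-SVP in the gas phase. The product side comes with a reaction energy of 32.0 kcal/mol in electronic energy between the minima at the two ends of the path at B3LYP-D3(BJ)/def2-SVP in the gas phase.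

B: Then go through the guesses one at a time. The height?

A: On the energy, the blind forecast of 55.0 kcal/mol for the barrier in electronic energy above the minimum at the reactant end of the path at B3LYP-D3(BJ)/def2-SVP in the gas phase came out 15.8 kcal/mol too high.

B: The place of the saddle point along the path?

A: On that, the blind forecast that the transition state would be late holds: the transition state is late.

B: The new bond?

A: For the bond to nitrogen, the blind forecast of 1.75 Å for C9-N5 at the transition state came out 0.27 Å too long.

B: And the old one?

A: For the bond to carbon, the forecast of 2.05 Å for C4-C9 came out 0.13 Å too long, which counts as a hit.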